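In `C/[CH:5]=[CH:9]\Br`, C5 carries a methyl group and C9 carries a bromine, and a double bond joins the two carbons. In `C[C:10](=[O:8])[O:3][OH:2]`, O2 carries H2 and is bonded to O3; O3 is bonded to C10, which also bears the carbonyl oxygen O8 and a methyl group. The step as drawn is `C/[CH:5]=[CH:9]\Br.C[C:10](=[O:8])[O:3][OH:2]>>C[C@H:5]1[C@@H:9](Br)[O:2]1.C[C:10]([OH:8])=[O:3]`.

Three bonds form, C5-O2, C9-O2 and H2-O8, and two break, O2-H2 and O2-O3. In the drawing, C5-C9 drops to a single bond, O3-C10 rises to a double bond and C10-O8 drops to a single bond. The step drawn here, read from left to right, is an epoxidation of an alkene by a peracid (the Prilezhaev reaction).

What would one expect from these structures? The forecaster judged that the bromine on C9 would deactivate that carbon and raise the barrier. The forecaster reasoned that stretching the weak O2-O3 bond would drive the activation. C9-O2 should form only as the ring closed, and O2-O3 should therefore change earlier. The forecaster pictured a central transition state with O2 partly transferred. Past that point two stages were expected: O2-O3 cleavage and C9-O2 closure should come first, and the relay of H2 from O2 to O8 should come late.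

Now the path, from the reactant end. Here energies are given in electronic energy at B3LYP-D3(BJ)/def2-SVP in the gas phase and a barrier is counted from the complex of the two partners, unless something else is named, and by bond order is meant the Wiberg bond order in the IAO basis, by charge the IAO charge.

Where does the transition state lie? The transition state comes at 38% of the stretch of the path in which the bonds change. For the atoms around O2, the point at 38% of the stretch of the path in which the bonds change has an electronic energy at B3LYP-D3(BJ)/def2-SVP in the gas phase of 22.9 kcal/mol above the complex of the two partners, with 1.90 Å for C5-O2 (bond order 0.40), 2.21 Å for C9-O2 (0.26), 1.60 Å for H2-O8 (0.17), 1.02 Å for O2-H2 (0.70), 1.87 Å for O2-O3 (0.48).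

How do the two new carbon-oxygen bonds stand against each other at this saddle point? At the transition state, C9-O2 is less advanced than C5-O2.

And O2-H2 beside O2-O3? O2-O3 is further along than O2-H2 at the transition state. On the place of the saddle point, the blind forecast that the transition state would be central does not hold: judged by how far the bond changes have come at the transition state, 29% on average (under 40% early, over 60% late), the transition state is early; the per cent of the stretch says where it lies on the way, which is another measure.

How high is the barrier? The calculation gives a 32.6 kcal/mol barrier above the complex of the two partners, in electronic energy at ωB97M-V/def2-TZVP//B3LYP-D3(BJ)/def2-SVP in the gas phase. The path itself has a 22.9 kcal/mol barrier above the complex of the two partners, in electronic energy at B3LYP-D3(BJ)/def2-SVP in the gas phase. The blind forecast of 18.0 kcal/mol for the barrier in electronic energy above the complex of the two partners at B3LYP-D3(BJ)/def2-SVP in the gas phase proved 4.9 kcal/mol too low.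

Do the bonds change together or one after the other? Along the path O2-O3 changes before O2-H2, and along the path H2-O8 and O2-H2 change together. For the two carbon-oxygen bonds, along the path C5-O2 changes before C9-O2. Regarding the peroxide bond and the ring closure at C9, the blind forecast that O2-O3 would change before C9-O2 along the path holds: along the path O2-O3 changes before C9-O2. The forecast that the path would run in two stages does not hold: the path has a single stage.

How do O2-H2 and H2-O8 stand further along the path? The point at 97% of the stretch of the path in which the bonds change has an electronic energy at B3LYP-D3(BJ)/def2-SVP in the gas phase of 23.2 kcal/mol below the complex of the two partners, with 1.42 Å for C5-O2 (bond order 0.92), 1.71 Å for C9-O2 (0.80), 1.00 Å for H2-O8 (0.71), 1.61 Å for O2-H2 (0.15), 2.35 Å for O2-O3 (0.02).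

The path goes on beyond the point at 97% of that stretch: the energy there is still 28.9 kcal/mol above the minimum at the product end of the path. The step as a whole comes to a reaction energy of -52.1 kcal/mol between the minima at the two ends of the path, in electronic energy at B3LYP-D3(BJ)/def2-SVP in the gas phase.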